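What the forecaster could see was the drawn step, the bonds that change, the level and the medium; what it could not see was any number of the calculation. The step as drawn is `CS[C:5](=[S:2])[O:8][C@@:6]1(C2OCCO2)CC[CH2:9]1>>CS[C:5]([SH:2])=[O:8].C1COC([C:6]2=[CH:9]CC2)O1`. The step drawn here, read from left to right, is a Chugaev elimination.

What can anyone read from that drawing? H9 sits on C9, and C9 is a ring neighbour of C6. The ring that holds C6 and C9 has four atoms. C6 also carries the dioxolane ring through its acetal carbon, and O8 links C6 to C5, which bears S2 and the methylthio group. Going to the products, H9-S2 forms, while H9-C9 and C6-O8 break. C9-C6 rises to a double bond, O8-C5 rises to a double bond, and C5-S2 drops to a single bond. S2, C5, O8, C6, C9 and H9 make up a ring of six atoms at the transition state.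

What could be inferred from this alone? The forecaster reasoned that a tertiary C6 would weaken C6-O8 and lower the barrier. It also expected the double bond inside the four-membered ring to make the product side costly. The forecaster concluded from that balance on one figure for the barrier. Sulfur was thought to be a large, soft acceptor. The hydrogen should then sit closer to C9 than to S2 in absolute distance, and the forecaster guessed a figure for each of the two distances. The forecaster reasoned that C6-O8 would be well along while the hydrogen transfer would be only partly done. The forecaster concluded that the transition state would be central.

Three things now have to be known: how high the climb is, where the hydrogen stands at the top, and how far each bond has come there. The climb needs a convention. Unless something else is named, an energy here is an electronic energy with zero-point energy at ωB97M-V/def2-TZVP on geometries from B3LYP-D3(BJ)/def2-SVP in the gas phase and a barrier is counted from the minimum at the reactant end of the path. In the calculation, the barrier in electronic energy with zero-point energy above the minimum at the reactant end of the path in the gas phase, always with the saddle point and the minima on both sides as optimised at B3LYP-D3(BJ)/def2-SVP, comes to 28.9 kcal/mol at B3LYP-D3(BJ)/def2-SVP, 30.6 kcal/mol at B3LYP/6-31G(d), 35.0 kcal/mol at M06-2X/6-311+G(d,p), 32.8 kcal/mol at ωB97X-D/6-311+G(d,p) and 35.8 kcal/mol at ωB97M-V/def2-TZVP. The blind forecast of 34.0 kcal/mol for the barrier in electronic energy with zero-point energy above the minimum at the reactant end of the path at ωB97M-V/def2-TZVP//B3LYP-D3(BJ)/def2-SVP in the gas phase came out 1.8 kcal/mol too low, which counts as a hit.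

How do the two ends of the path compare? Between them stands a 5.0 kcal/mol reaction energy at ωB97M-V/def2-TZVP//B3LYP-D3(BJ)/def2-SVP in the gas phase, in electronic energy with zero-point energy, between the minima at the two ends of the path. And is the top a genuine saddle point on a single path? The structure has a single imaginary frequency of 321i cm-1, and the path runs in one stage.

Where, then, is the hydrogen? On the carbon side, the optimised structures have H9-C9 at 1.09 Å at the reactant end of the path and H9-C9 at 1.23 Å at the transition state. The forecast of 1.35 Å for H9-C9 came out 0.12 Å too long. On the sulfur side, the path ends with H9-S2 at 1.35 Å at the product end of the path, and the saddle point has H9-S2 at 1.83 Å at the transition state. The forecast of 1.65 Å for H9-S2 came out 0.18 Å too short.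

Distances give the place of each atom, yet the position on the path needs a common measure. By bond order is meant the Wiberg bond order in the IAO basis, by charge the IAO charge, at B3LYP-D3(BJ)/def2-SVP. The bond to oxygen starts from C6-O8 at 1.44 Å at the reactant end of the path and stands at C6-O8 at 2.27 Å at the transition state, with a C6-O8 bond order of 0.18. O8 carries a charge of -0.29 e on O8 at the reactant end of the path and then a charge of -0.46 e on O8 at the transition state. How far has each bond come? C6-O8 has made 80% of its change in bond order. H9-C9 has made 36% of its change in bond order, while H9-S2 has made 31% of its change in bond order. The three forming and breaking bonds have made 49% of their change in bond order on average. The saddle point has a synchronicity of 0.69 at the transition state. The blind forecast that the transition state would be central holds: the transition state is central.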